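The case under discussion is `C[N:8]=[N+:5]=[N-:3].COC(=O)O[CH:7]=[CH2:4]>>COC(=O)O[C@H:7]1[N:3]=[N:5][N:8](C)[CH2:4]1`. As drawn, the azide `C[N:8]=[N+:5]=[N-:3]` carries a methyl group on N8, N5 in the middle holds the formal positive charge, and N3 at the other end holds the formal negative charge and bears no substituent. In the alkene `[CH2:4]=[CH:7]OC(=O)OC`, C7 bears the oxygen of a methyl carbonate group, and its neighbour C4 is a plain methylene end. As drawn, from left to right, this step is a 1,3-dipolar cycloaddition of an azide to an alkene.

Two bonds form, N8-C4 and N3-C7. C4-C7 drops to a single bond, and N8-N5 drops to a single bond. The product ring holds five atoms, C7, N3, N5, N8 and C4, with the methyl group on N8 and the carbonate oxygen on C7.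

How high is the saddle point between these structures, and what exactly does the phrase "the barrier" denote for this step? From which starting point is the height counted, and what happens to the figure when the level of theory changes while the geometries stay the same?

Unless the sentence names something else, read every energy as electronic energy at ωB97M-V/def2-TZVP on geometries from B3LYP-D3(BJ)/def2-SVP in the gas phase and every barrier as measured from the separated molecules. The calculation arrives at a 20.8 kcal/mol barrier above the separated molecules, in electronic energy at ωB97M-V/def2-TZVP//B3LYP-D3(BJ)/def2-SVP in the gas phase.

Beside the separated molecules stands a second starting point, the complex that the two partners form, which is the minimum at the reactant end of the path. This zero carries a 22.5 kcal/mol barrier above the complex of the two partners, in electronic energy at ωB97M-V/def2-TZVP//B3LYP-D3(BJ)/def2-SVP in the gas phase. How far apart do the two zeros lie at the level of the geometries? Counted from the complex of the two partners the barrier in electronic energy at B3LYP-D3(BJ)/def2-SVP in the gas phase is 4.5 kcal/mol higher than counted from the separated molecules. Keep basis-set superposition in mind: with a double-zeta basis, partners that sit close use each other's basis functions, so the complex and the saddle point both come out a few kcal/mol too low relative to the separated molecules.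

The next variable is the level of theory, on one fixed set of structures. What does each level assign to the same saddle point? The barrier in electronic energy above the separated molecules in the gas phase, always with the saddle point and the minima on both sides as optimised at B3LYP-D3(BJ)/def2-SVP, comes to 14.6 kcal/mol at B3LYP-D3(BJ)/def2-SVP, 22.4 kcal/mol at M06-2X/def2-TZVP, 18.7 kcal/mol at PBE0-D3(BJ)/def2-TZVP and 20.8 kcal/mol at ωB97M-V/def2-TZVP. Each of the two other levels can also be set against the level of the geometries. For the first of them, with B3LYP-D3(BJ)/def2-SVP as the reference, M06-2X/def2-TZVP//B3LYP-D3(BJ)/def2-SVP gives a barrier, counted from the separated molecules, that is 7.8 kcal/mol higher, in electronic energy in the gas phase. Likewise, with B3LYP-D3(BJ)/def2-SVP as the reference, PBE0-D3(BJ)/def2-TZVP//B3LYP-D3(BJ)/def2-SVP gives a barrier, counted from the separated molecules, that is 4.1 kcal/mol higher, in electronic energy in the gas phase.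

The step leads to the ring of `COC(=O)O[C@@H]1CN(C)N=N1`. The ring closure shows a reaction energy of -29.9 kcal/mol between the minima at the two ends of the path, in electronic energy at ωB97M-V/def2-TZVP//B3LYP-D3(BJ)/def2-SVP in the gas phase. The same path carries a reaction energy of -24.4 kcal/mol between the minima at the two ends of the path, in electronic energy at B3LYP-D3(BJ)/def2-SVP in the gas phase.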